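`O=[C:5]=[C:4](Cl)Cl.CC(C)([Si](C)(C)C)[C:9]#[CH:3]>>CC(C)([Si](C)(C)C)[C:9]1=[CH:3][C:5](=O)[C:4]1(Cl)Cl`

`O=[C:5]=[C:4](Cl)Cl.CC(C)(C(=O)C(F)(F)F)[C:9]#[CH:3]>>CC(C)(C(=O)C(F)(F)F)[C:9]1=[CH:3][C:5](=O)[C:4]1(Cl)Cl`

As drawn, from left to right, either reaction is a [2+2] cycloaddition of a ketene with an alkyne to a cyclobutenone.

The trimethylsilyl member and the trifluoroacetyl member use the same ketene, dichloroketene: two carbons, C4 and C5, joined by a double bond, with two chlorines on C4 and the oxygen double-bonded to C5. The alkyne end is the same as well. C3 is the terminal alkyne carbon and carries a hydrogen, and C9 is the inner alkyne carbon, bonded to a quaternary carbon with two methyl groups on it.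

In both reactions, two bonds form: C4-C9 joins the chlorine-bearing carbon to the inner alkyne carbon, and C5-C3 joins the carbonyl carbon to the terminal alkyne carbon. No bond breaks as drawn. C4-C5 drops to a single bond, and C3-C9, a triple bond in the alkyne, is a double bond in the product.

The one group that differs is the remaining substituent on the quaternary carbon. In the trimethylsilyl member it is a silicon bearing three methyl groups; in the trifluoroacetyl member it is a carbonyl carbon bearing a trifluoromethyl group. This group stands on the carbon next to C9, and on none of the reacting atoms itself.

Each product is a cyclobutenone, a four-membered ring ketone. Its ring runs C9, C3, C5, C4 and back to C9, with C5 as the ketone carbon and the quaternary carbon attached at C9.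

The two barriers have the same kind of zero: the separated molecules; both kinds of energy rest on the geometries computed at B3LYP-D3(BJ)/def2-SVP, and the harmonic frequencies are computed there too; two barriers that lie 1.0 kcal/mol or less apart count as too close to call; all barriers here come from one level, B3LYP-D3(BJ)/def2-SVP, in the gas phase; the free energies are for 298.15 K, each molecule taken as an ideal gas at 1 atm; two freely moving molecules have become one body at the saddle point, which trades translation and rotation for vibration, and the free energy counts this trade where the electronic energy does not.

For the trimethylsilyl member the barrier in electronic energy is 3.5 kcal/mol, for the trifluoroacetyl member it is 8.2 kcal/mol, a gap of 4.7 kcal/mol with the trimethylsilyl member as the lower.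

In free energy, the trimethylsilyl member has a barrier of 15.0 kcal/mol and the trifluoroacetyl member one of 21.0 kcal/mol: the two lie 6.0 kcal/mol apart, and the trimethylsilyl member has the lower barrier.

The trimethylsilyl member's barrier moves by +11.5 kcal/mol from electronic energy to free energy, the trifluoroacetyl member's by +12.8 kcal/mol; the gap, the trifluoroacetyl member's barrier less the trimethylsilyl member's, goes from +4.7 kcal/mol to +6.0 kcal/mol: a move of 1.3 kcal/mol.

For the 73 pairs counted in this class, which 68 reactions make up, a barrier's move has a median size of 11.6 kcal/mol, a gap's move one of 0.9 kcal/mol, and eight of ten gaps move by no more than 1.9 kcal/mol; 62 of the pairs have a gap that is called in electronic energy: in free energy the order is kept in 56 of these, turned round in none and too close to call in 6; the class's count takes in this pair too.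

Where a further pair of the class comes in, the gap in electronic energy stands for the gap in free energy, give or take 1.9 kcal/mol in eight cases of ten; against a gap's 0.9 kcal/mol, a barrier's own median move is 11.6 kcal/mol: twice as much or more; what is counted is what the change of the kind of energy does to a pair's gap, not the error of the harmonic treatment.

For this pair the gap's move is 1.3 kcal/mol: within the 1.9 kcal/mol that covers eight cases of ten; the pair's order holds: the trimethylsilyl member has the lower barrier in electronic energy and in free energy.

How often such an estimate holds was counted on some computed cases of the class; for further cases it may hold less often.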